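`c1ccc([NH2+:1][BH3-:7])cc1.C1CC1[N:4]=[CH2:3]>>c1ccc([NH:1][BH2:7])cc1.C1CC1[NH:4][CH3:3]`

`C1CC1[NH2+:1][BH3-:7].C1CC1[N:4]=[CH2:3]>>C1CC1[NH:1][BH2:7].C1CC1[NH:4][CH3:3]`

The two reactions drawn here belong to one class: read from left to right, each is a transfer of two hydrogens from an amine borane to an imine.

Only the group on N1 differs between the two structures: it is a phenyl group in the phenyl member and a cyclopropyl group in the cyclopropyl member. The phenyl group is a ring of six carbons, the cyclopropyl group a ring of three. The changed group sits directly on N1, a reacting atom that loses a bond. The rest of the drawing is shared. In the amine borane, N1 carries the changed group, two hydrogens and B7, with a formal plus charge; B7 carries three hydrogens and a formal minus charge. The partner in both members is one imine: N4 carries a cyclopropyl ring and is double-bonded to C3, a methylene carbon. H1 is one of the hydrogens on N1, H7 one of the hydrogens on B7. In the same step, H1-N4 and H7-C3 form, while H1-N1 and B7-H7 break, and C3-N4 drops to a single bond. The imine ends as a secondary amine: C3 is now a methyl carbon, and N4 carries the former H1, C3 and the cyclopropyl ring. The amine borane ends as an uncharged aminoborane: N1 carries the changed group, one hydrogen and B7, and B7 carries two hydrogens.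

Which barrier is the lower is said only for gaps over 1.0 kcal/mol; the geometries come from B3LYP-D3(BJ)/def2-SVP for both kinds of energy, the harmonic frequencies from the same level; a barrier means, for both members, the height above the separated molecules; the level and the medium stay the same throughout: B3LYP-D3(BJ)/def2-SVP, in the gas phase; 298.15 K and 1 atm, ideal gas, are the conditions of the free energies; at the saddle point the two molecules move as one: of two molecules' translation and rotation only one molecule's is left, and the free energy counts that loss where the electronic energy does not.

The barriers in electronic energy are 3.9 kcal/mol for the phenyl member and 5.6 kcal/mol for the cyclopropyl member; the phenyl member's is the lower by 1.7 kcal/mol.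

In free energy the calculation gives 14.1 kcal/mol for the phenyl member and 15.5 kcal/mol for the cyclopropyl member; the phenyl member's is the lower by 1.4 kcal/mol.

The change from electronic energy to free energy moves the phenyl member's barrier by +10.2 kcal/mol and the cyclopropyl member's by +9.9 kcal/mol: the gap (the cyclopropyl member's barrier less the phenyl member's) goes from +1.7 kcal/mol to +1.4 kcal/mol and so moves by 0.3 kcal/mol.

Across 75 counted pairs of 80 reactions in this class, by size, the median move is 10.5 kcal/mol for a barrier and 0.5 kcal/mol for a gap, and eight gaps of ten move by 0.9 kcal/mol or less; the order that is called in electronic energy, in 43 pairs, stands in free energy in 32, is turned round in none and is too close to call in 11; this pair is among those counted.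

If a further pair of this class is in question, the gap in electronic energy stands for the gap in free energy, give or take 0.9 kcal/mol in eight cases of ten; a barrier by itself moves by 10.5 kcal/mol in the median, at least twice as far as a gap (0.5 kcal/mol); these numbers are on the change of the kind of energy alone, not on how true the harmonic treatment is.

The gap of this pair moves by 0.3 kcal/mol, which lies within the 0.9 kcal/mol that covers eight cases of ten; the pair's order holds: the phenyl member has the lower barrier in electronic energy and in free energy.

How often such an estimate holds was counted on some computed cases of the class; for further cases it may hold less often.

Outside that comparison, on the same geometries, the more reliable ωB97M-V/def2-TZVP gives electronic barriers of 12.0 kcal/mol for the phenyl member and 13.2 kcal/mol for the cyclopropyl member.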